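`C[C:4]1(C)[O:7][CH:6]=[C:2]1c1cc(F)cc(F)c1`

Two methyl groups sit on C4 and a difluorophenyl group sits on C2 in the step drawn as `C[C:4]1(C)[O:7][CH:6]=[C:2]1c1cc(F)cc(F)c1>>C[C:4](C)=[C:2](c1cc(F)cc(F)c1)[CH:6]=[O:7]`. The step drawn here, read from left to right, is a four-electron ring opening of a 2H-oxete.

The reactant is built on a four-membered ring of three carbons and one oxygen, with one carbon-carbon double bond in it. C4 carries no hydrogen: its four bonds go to the two methyl groups, to O7 and to C2. O7 links C4 to C6, and C6 carries one hydrogen and is double-bonded to C2. The two fluorines stand on the phenyl ring at the positions meta to the bond to C2.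

The product is an open-chain unsaturated aldehyde. O7-C4 breaks, and no pair of atoms gets a new bond. O7-C6 rises to a double bond, and C6, with its hydrogen, is the aldehyde carbon on the product side. C2-C4 rises to a double bond, and C6-C2 drops to a single bond. The new alkene has four carbon groups on it: the two methyl groups at C4, and the difluorophenyl group and the aldehyde group at C2.

The comparison is of electronic energies in the gas phase; by reaction energy is meant the difference between the reactant and the product, each at its lowest located minimum; only the level of the energy changes: the geometries are those of B3LYP-D3(BJ)/def2-SVP. For this step the calculation gives a reaction energy of -18.4 kcal/mol at B3LYP-D3(BJ)/def2-SVP and of -19.4 kcal/mol at B3LYP-D3(BJ)/def2-TZVP: the reaction energy shifts by -1.0 kcal/mol. Over 319 counted steps of this class, the same change of level shifts the reaction energy by -0.9 kcal/mol in the median, by -1.8 kcal/mol to -0.1 kcal/mol in eight of ten; this step, one of those counted, lies inside that span. Given a further step of the class, the class's rule gives its reaction energy at B3LYP-D3(BJ)/def2-TZVP as the one at B3LYP-D3(BJ)/def2-SVP less 0.9 kcal/mol, usually to within 0.9 kcal/mol, that span's farthest reach from its median; the margin tells how well the one level can stand in for the other in this class, not how accurate either is. Worked on this step, -18.4 kcal/mol less 0.9 kcal/mol makes -19.3 kcal/mol; at B3LYP-D3(BJ)/def2-TZVP the calculation gives -19.4 kcal/mol, a gap of 0.1 kcal/mol, inside the margin.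

How often such an estimate holds was counted on some computed cases of the class; for further cases it may hold less often.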